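`C[C@H:9]1[CH:3]=[C:6](c2ccco2)[CH2:2][C:7](=O)[O:8]1`

I start with the ring as drawn. It has six members. C9 carries a methyl group and is bonded to the ring oxygen O8. C7 is the carbonyl carbon, joined to O8 and to the methylene carbon C2. C6 carries a furan ring and is joined to C2. C3 bears only a hydrogen and shares a double bond with C6.

Now I write the step out: `C[C@H:9]1[CH:3]=[C:6](c2ccco2)[CH2:2][C:7](=O)[O:8]1>>C/[CH:9]=[CH:3]/[C:6](c1ccco1)=[CH2:2].O=[C:7]=[O:8]`.

As drawn, from left to right, this step is a retro-hetero-Diels-Alder loss of carbon dioxide from a 3,6-dihydro-2-pyranone to a diene.

I read the changes off the two sides. C2-C7 breaks. C9-O8 breaks. C2-C6 rises to a double bond. C3-C9 rises to a double bond. O8-C7 rises to a double bond. C6-C3 drops to a single bond. C7 and O8 leave as carbon dioxide. C9 keeps its methyl group and C6 keeps its furan ring.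

That settles the bonds, so I turn to the energies. The saddle point and the minima on both sides were optimised at B3LYP-D3(BJ)/def2-SVP. Every other level is a single point on those structures. How high is the barrier? What does the reaction energy come to? How far do these numbers differ from level to level?

Unless something else is named, an energy here is an electronic energy at B3LYP-D3(BJ)/def2-SVP in the gas phase, and a barrier is counted from the reactant at its lowest located minimum. For the saddle point, the calculation gives a barrier in electronic energy above the reactant at its lowest located minimum at B3LYP-D3(BJ)/def2-SVP in the gas phase that comes to 31.9 kcal/mol. For the step as a whole, I note a reaction energy in electronic energy between the separate, relaxed molecules of the two sides at B3LYP-D3(BJ)/def2-SVP in the gas phase that comes to 6.6 kcal/mol.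

I keep the basis set and turn to the next level. Here I get a barrier in electronic energy above the reactant at its lowest located minimum at B3LYP/def2-SVP//B3LYP-D3(BJ)/def2-SVP in the gas phase that comes to 32.4 kcal/mol. Going from B3LYP-D3(BJ)/def2-SVP to B3LYP/def2-SVP//B3LYP-D3(BJ)/def2-SVP, in electronic energy in the gas phase, moves the barrier, counted from the reactant at its lowest located minimum, by 0.5 kcal/mol, which counts as about the same. For the step as a whole, I write down a reaction energy in electronic energy between the separate, relaxed molecules of the two sides at B3LYP/def2-SVP//B3LYP-D3(BJ)/def2-SVP in the gas phase that comes to 2.1 kcal/mol.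

Next I change the basis set. I read a barrier in electronic energy above the reactant at its lowest located minimum at B3LYP-D3(BJ)/6-31G(d)//B3LYP-D3(BJ)/def2-SVP in the gas phase that comes to 30.8 kcal/mol. Going from B3LYP-D3(BJ)/def2-SVP to B3LYP-D3(BJ)/6-31G(d)//B3LYP-D3(BJ)/def2-SVP, in electronic energy in the gas phase, lowers the barrier, counted from the reactant at its lowest located minimum, by 1.1 kcal/mol. The step as a whole comes with a reaction energy in electronic energy between the separate, relaxed molecules of the two sides at B3LYP-D3(BJ)/6-31G(d)//B3LYP-D3(BJ)/def2-SVP in the gas phase that comes to 7.3 kcal/mol.

Now I change functional, back on the first basis set. I take down a barrier in electronic energy above the reactant at its lowest located minimum at PBE0-D3(BJ)/def2-SVP//B3LYP-D3(BJ)/def2-SVP in the gas phase that comes to 37.0 kcal/mol. Going from B3LYP-D3(BJ)/def2-SVP to PBE0-D3(BJ)/def2-SVP//B3LYP-D3(BJ)/def2-SVP, in electronic energy in the gas phase, raises the barrier, counted from the reactant at its lowest located minimum, by 5.1 kcal/mol. For the step as a whole, I have a reaction energy in electronic energy between the separate, relaxed molecules of the two sides at PBE0-D3(BJ)/def2-SVP//B3LYP-D3(BJ)/def2-SVP in the gas phase that comes to 13.4 kcal/mol.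

One level remains. The saddle point now comes with a barrier in electronic energy above the reactant at its lowest located minimum at M06-2X/6-31G(d)//B3LYP-D3(BJ)/def2-SVP in the gas phase that comes to 41.9 kcal/mol. The step as a whole comes with a reaction energy in electronic energy between the separate, relaxed molecules of the two sides at M06-2X/6-31G(d)//B3LYP-D3(BJ)/def2-SVP in the gas phase that comes to 11.6 kcal/mol. Going from B3LYP-D3(BJ)/def2-SVP to M06-2X/6-31G(d)//B3LYP-D3(BJ)/def2-SVP, in electronic energy in the gas phase, raises the barrier, counted from the reactant at its lowest located minimum, by 9.9 kcal/mol. Outside that comparison, ωB97M-V/def2-TZVP, which benchmarks usually find more accurate, gives this step a barrier of 38.1 kcal/mol and a reaction energy of +6.0 kcal/mol on the same geometries.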